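How does this ring get built from the two molecules, and where along the way is the hard part?

Let us begin at the reactant end of the path, with the two molecules just as they are drawn. Write the whole step down, with labels on the reacting atoms: `O=C[C:8]#[N+:1][S-:9].COC(=O)[C:2]#[C:3]c1ccccc1>>COC(=O)[c:2]1[c:8](C=O)[n:1][s:9][c:3]1-c1ccccc1`.

The step drawn here, read from left to right, is a 1,3-dipolar cycloaddition of a nitrile sulfide to an alkyne.

Take the left side slowly. In `O=C[C:8]#[N+:1][S-:9]` the carbon C8 carries the aldehyde group and is joined by a triple bond to N1, which bears the positive charge; N1 in turn holds S9, which bears the negative charge. In `COC(=O)[C:2]#[C:3]c1ccccc1` the triple bond runs between C2 and C3: C2 carries the methyl ester group and C3 carries the phenyl ring.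

Now look at the right side. The product `COC(=O)[c:2]1[c:8](C=O)[n:1][s:9][c:3]1-c1ccccc1` holds a five-membered ring. Walking round it from C2 you meet C8, N1, S9 and C3, and then C2 again. Comparing the two sides, two bonds must form, C8-C2 and S9-C3. The ester group stays on C2, the phenyl ring on C3 and the aldehyde group on C8. C8-N1 and C2-C3, triple as drawn on the left, are ring bonds on the right.

Two questions stay open, and we will take each one as the path reaches it. Energies and bond orders will answer them. The level is B3LYP-D3(BJ)/def2-SVP in the gas phase and the energies are given in electronic energy, unless something else is named; a barrier is counted from the complex of the two partners. For the bonds, by bond order is meant the Wiberg bond order in the IAO basis.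

Where does the transition state lie? The transition state comes at 16% of the stretch of the path in which the bonds change, and judged by how far the bond changes have come, the transition state is early. For this climb the calculation gives a barrier of 11.6 kcal/mol in electronic energy above the complex of the two partners at B3LYP-D3(BJ)/def2-SVP in the gas phase. Beside it stands a barrier of 14.7 kcal/mol in electronic energy above the complex of the two partners at ωB97M-V/def2-TZVP//B3LYP-D3(BJ)/def2-SVP in the gas phase.

Now keep your eye on C8-C2 and S9-C3. At 26% of the stretch of the path in which the bonds change the electronic energy at B3LYP-D3(BJ)/def2-SVP in the gas phase is 9.9 kcal/mol above the complex of the two partners, with C8-C2 at 2.07 Å (bond order 0.42), S9-C3 at 2.94 Å (0.24).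

Do these two bonds change together or one after the other? Along the path S9-C3 lags behind C8-C2. C8-C2 is half changed at 34% of the stretch of the path in which the bonds change, and S9-C3 is half changed at 56% of that stretch.

Go on along the path and look again at S9 and C3, and at C8 and C2. At 74% of the stretch of the path in which the bonds change the electronic energy at B3LYP-D3(BJ)/def2-SVP in the gas phase is 31.7 kcal/mol below the complex of the two partners, with C8-C2 at 1.50 Å (bond order 1.06), S9-C3 at 2.30 Å (0.79).

At 74% of that stretch the path is not yet at its end: the energy there lies 44.3 kcal/mol above the minimum at the product end of the path. The step carries a reaction energy in electronic energy between the minima at the two ends of the path at B3LYP-D3(BJ)/def2-SVP in the gas phase that comes to -76.0 kcal/mol. This step's reaction energy is better taken from ωB97M-V/def2-TZVP, which on the same geometries gives -86.7 kcal/mol.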